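The bonds to be made in `[CH:5]#[N+:7][NH-:9].CCC[CH:8]=[CH2:3]>>CCC[C@H:8]1[CH:5]=[N:7][NH:9][CH2:3]1` are C5-C8 and N9-C3. The step drawn here, read from left to right, is a 1,3-dipolar cycloaddition of a nitrile imine to an alkene. The nitrile imine `[CH:5]#[N+:7][NH-:9]` is a chain of three heavy atoms: C5 carries one hydrogen and a triple bond to N7, N7 bears the positive charge, and N9, with one hydrogen of its own, bears the negative charge. The alkene `[CH2:3]=[CH:8]CCC` has its double bond between C8 and C3: C3 is a methylene end, and C8 carries one hydrogen and a propyl chain. C8-C3 drops to a single bond, and C5-N7 is drawn as a double bond in the product `CCC[C@H:8]1[CH:5]=[N:7][NH:9][CH2:3]1`. That product is a neutral five-membered ring, C5, N7, N9, C3, C8 in turn, and C8 is drawn as a stereocentre. Barriers are told in electronic energy, at B3LYP-D3(BJ)/def2-SVP; the geometries are those optimised in the gas phase, and a solvent model enters by single-point energies on them; barriers are heights above the separated molecules. From the gas phase to a conductor-like polarizable continuum model of toluene this step's barrier goes from 5.9 kcal/mol to 7.2 kcal/mol; that makes a shift of +1.3 kcal/mol. Among the steps counted for the class, 217 in all, the shift of the barrier has +1.2 kcal/mol as its median and +0.8 kcal/mol to +1.7 kcal/mol as the span of eight in ten; this step belongs to those counted and lies within that span. Turning to a further step of this class, add 1.2 kcal/mol to the value in the gas phase, and the result estimates that step's barrier in the conductor-like model of toluene; that estimate has a margin of 0.5 kcal/mol, the span's greatest distance from the median; what the margin covers is the shift's spread among the counted steps, not a model's error. Taking this step as the case, 5.9 kcal/mol plus 1.2 kcal/mol is 7.1 kcal/mol; in the conductor-like model of toluene the calculation finds 7.2 kcal/mol, and that leaves 0.1 kcal/mol, inside the margin; had nothing been added, 1.3 kcal/mol would lie between the two.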